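The forecaster thought of charge on seeing this step: `C(C)(C)N(C[C@@H]([N:1]1CCN(CC1)C([C@@H]1CN(C[C@H]1c1c(F)cc(cc1)F)C(C)(C)C)=O)C(C)(C)C)S(=O)(C)=O.[Br:4][CH2:9]c1ccc(F)cc1>>C(N1C[C@@H](C(N2CC[N+:1]([CH2:9]c3ccc(F)cc3)([C@@H](C(C)(C)C)CN(C(C)C)S(=O)(C)=O)CC2)=O)[C@H](c2ccc(F)cc2F)C1)(C)(C)C.[Br-:4]`.

What happens here is an SN2 attack on an alkyl halide by a tertiary amine.

How costly should the step be? The forecaster reasoned that two neutral partners would become a cation and a bromide anion. It judged that this separation of charge would weigh on the barrier.

What could ease that cost? The forecaster expected the benzene ring on C9 to help somewhat. Some relief should also come from the large substrate, since the leaving bromide could nestle against it.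

What would N1 itself bring? The forecaster reasoned that N1 would be a poor nucleophile. It pictured a quaternary centre forming there, next to a tert-butyl group and a sulfonamide arm. That centre should raise the barrier over that of a simple trialkylamine. The forecaster concluded that these influences together would give one firm figure for the barrier.

How long should the two changing bonds be at the transition state? The forecaster expected both partial bonds to be long. The ring on C9 was thought to favour this. The forecaster concluded that C9-Br4 would be strongly stretched and that N1-C9 would be slightly long.

Now for the calculation. The neural network potential OrbMol v2 produced both geometries and energies. Gas-phase free energy (298 K, 1 atm, low modes after Grimme) is meant, counted from the two partners' complex, save where noted.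

How high is the step? The calculation arrives at a barrier of 33.1 kcal/mol. The blind guess of 26.0 kcal/mol for the barrier ended up 7.1 kcal/mol too low. The path began from one starting conformer.

What does N1-C9, the bond that forms, look like at the saddle point? Bond orders (Wiberg) and charges were taken from GFN2-xTB. The computed structure shows N1-C9 with a bond order of 0.36 at the saddle. Next to that stand N1-C9 measuring 1.56 Å at the end of the path and N1-C9 measuring 2.02 Å in the transition structure. The forecast of 2.08 Å for N1-C9 lay 0.06 Å too long.

What angle do the three reacting atoms make at the saddle point? The optimised structure has N1-C9-Br4 at 158° in the transition state.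

What of C9-Br4, the bond that breaks? Its share of the picture is C9-Br4 with a bond order of 0.42 in the transition state. For this bond the calculated geometries have a C9-Br4 length of 1.95 Å at the reactant end and C9-Br4 measuring 2.65 Å in the transition structure. The guess of 2.55 Å for C9-Br4 came out 0.10 Å too short. The potential mimics ωB97M-V in def2-TZVPD.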